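`O=[C:2]1[CH2:1][C@@:7](c2ccccc2Cl)(C(F)(F)F)[O:6]1`

C1-C7 and O6-C2 are the two bonds that have to be broken in `O=[C:2]1[CH2:1][C@@:7](c2ccccc2Cl)(C(F)(F)F)[O:6]1>>O=[C:2]=[CH2:1].FC(F)(F)[C:7](c1ccccc1Cl)=[O:6]`. C1-C2 rises to a double bond, and so does C7-O6.

The step drawn here, read from left to right, is a [2+2] cycloreversion of a beta-lactone to a ketene and a carbonyl compound.

What is the reactant? It is a four-membered ring in which C1, C2, O6 and C7 follow one another in that sequence, with C7 closing back onto C1. C2 is the carbonyl carbon of the lactone and holds an exocyclic oxygen that bears no label. O6 is the ring oxygen, bonded to C2 and to C7. C1 is a methylene carbon between C2 and C7.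

What sits at C7? Beyond its two ring neighbours, O6 and C1, this carbon bears a trifluoromethyl group and a phenyl ring with a chlorine atom ortho to the point of attachment. These are four different groups, and the drawing fixes one configuration at C7.

Where do the two breaking bonds lie in the ring? C1-C7 and O6-C2 stand opposite each other and share no atom. Each of the four ring atoms parts from one ring neighbour and stays bonded to the other.

What comes out? Two molecules stand in place of the ring. One is the ketene, in which C1 remains a methylene end and C2 bears double bonds to C1 and to its unlabelled oxygen. The other is a ketone, in which C7 bears a double bond to O6 and keeps the trifluoromethyl group and the chlorophenyl ring.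

Both barriers are electronic energies in the gas phase, counted from the reactant at its lowest located minimum, on geometries from B3LYP-D3(BJ)/def2-SVP. Between B3LYP-D3(BJ)/def2-SVP and B3LYP-D3(BJ)/def2-TZVP this step's barrier moves by -3.0 kcal/mol: from 56.6 kcal/mol to 53.6 kcal/mol. Among the 161 steps of its class computed alike the median move is -2.7 kcal/mol; between -3.6 kcal/mol and -2.3 kcal/mol lie eight of ten: this step lies inside that span. For a next step of this class computed alike: add the class's median to the barrier at B3LYP-D3(BJ)/def2-SVP and allow for 0.9 kcal/mol: so near the sum came to the barrier at B3LYP-D3(BJ)/def2-TZVP in eight of ten or more of these steps. Held against this step: the sum, 53.9 kcal/mol, lies 0.3 kcal/mol from the barrier at B3LYP-D3(BJ)/def2-TZVP, 53.6 kcal/mol: inside the allowance. B3LYP-D3(BJ)/def2-TZVP puts this step's barrier too low: on the same geometries ωB97M-V/def2-TZVP gives 62.1 kcal/mol.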